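Let us start with what you can read straight off the drawing. The reactant is `C/[CH:6]=[CH:9]\[C:2](N)=[C:4](/N)O`, and the product is `C[C@@H:6]1[CH:9]=[C:2](N)[C@:4]1(N)O`. Four carbons form the reacting chain: C6, C9, C2 and C4. What sits on them? C6 carries a methyl group and a hydrogen. C9 carries only a hydrogen. C2 carries an amino group. C4 carries an amino group and a hydroxyl group.

Which bonds have to change? C4-C6 forms, and that closes a ring of four atoms. C4-C2 drops to a single bond. C2-C9 rises to a double bond. C9-C6 drops to a single bond. Nothing leaves the molecule and nothing joins it.

What would you say about this step with no calculation at hand? The forecaster reasoned that the closure should pass through a single cyclic transition state. It expected the new bond, the turning of the chain ends and the shift of the double bond to advance jointly, so it expected a path in one stage. The forecaster argued that the open chain with its three heteroatom groups should be the more stable partner, and that the four-membered ring should cost energy. From that it concluded that the transition state should look like the product and come late. For the height, the forecaster thought that the intrinsic cost of such a closure should be eased by the groups on C4 and C2.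

Now we walk the path, and you need two conventions in your notes. The energy convention: what follows is electronic energy at B3LYP-D3(BJ)/def2-SVP in the gas phase wherever nothing else is named, with each barrier counted from the minimum at the reactant end of the path. The bookkeeping of bonds: by bond order is meant the Wiberg bond order in the IAO basis, by charge the IAO charge.

Keep your eye on the two chain ends, C4 and C6. The calculation gives this early station: 24% into the stretch of the path in which the bonds change, the electronic energy at B3LYP-D3(BJ)/def2-SVP in the gas phase stands at 43.1 kcal/mol above the minimum at the reactant end of the path; C4-C6 is 2.52 Å long (bond order 0.19).

Where does the top of the path lie? The calculation finds that the transition state comes at 48% of the stretch of the path in which the bonds change. On the position: the blind forecast that the transition state would be late does not hold: judged by how far the bond changes have come, the transition state is central.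

How high is that top? The calculation gives a barrier of 48.8 kcal/mol in electronic energy above the minimum at the reactant end of the path at B3LYP-D3(BJ)/def2-SVP in the gas phase. A second functional on the same geometry gives a barrier of 49.3 kcal/mol in electronic energy above the minimum at the reactant end of the path at ωB97M-V/def2-TZVP//B3LYP-D3(BJ)/def2-SVP in the gas phase. On the height: the blind forecast of 35.0 kcal/mol for the barrier in electronic energy above the minimum at the reactant end of the path at B3LYP-D3(BJ)/def2-SVP in the gas phase was 13.8 kcal/mol too low.

Beyond the top, look again at the distance between the chain ends, now close to the product end of the stretch. There the calculation shows that 96% into the stretch of the path in which the bonds change, the electronic energy at B3LYP-D3(BJ)/def2-SVP in the gas phase stands at 27.9 kcal/mol above the minimum at the reactant end of the path; C4-C6 is 1.74 Å long (bond order 0.84).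

One question is left: does the path show one sweep of bond changes or several? On the shape of the path: the blind forecast that the path would run in one stage holds: along the path the bonds change in one stage.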